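Take the two structures as drawn, `C[CH:8]=[N+:1]=[N-:6]` and `C[C:5]1=[CH:2]C(=O)OC1=O`, and look at what sits on the reacting atoms. In the first, C8 carries a methyl group and a hydrogen. It is joined to N1, and N1 is joined to the terminal nitrogen N6. In the second, C2 and C5 share the double bond of a five-membered ring. C5 carries a methyl group, C2 carries a hydrogen, and each is bonded to a carbonyl carbon of that ring. What tells the two alkene carbons apart, then? You have the methyl group on C5 and the hydrogen on C2.

What has to happen? The two ends of the first molecule, C8 and N6, each bond to one of these carbons, and a new ring of five atoms closes. Two bonds form, C2-C5 drops to a single bond, and C8-N1 drops to a single bond. Which end goes to which carbon is the fork. Path 3 forms C8-C2 and N6-C5, giving `C[C@H:8]1[N:1]=[N:6][C@:5]2(C)C(=O)OC(=O)[C@H:2]12`. Path 2 forms C8-C5 and N6-C2, giving `C[C@@H]1N=N[C@H]2C(=O)OC(=O)[C@@]12C`. Path 1 makes the same two bonds as path 2 and gives `C[C@H]1N=N[C@H]2C(=O)OC(=O)[C@@]12C`. Path 4 makes the same two bonds as path 3 and gives `C[C@H]1N=N[C@@]2(C)C(=O)OC(=O)[C@@H]12`. Each pair of paths therefore leads to two stereoisomers of one bicyclic skeleton.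

What would you expect from the structures alone? The forecaster reasoned that C8 should be the nucleophilic end of the dipole and should seek the more electrophilic, more open alkene carbon. It expected the methyl group on C5 to donate electron density to that carbon and to stand in the way of C8. It reasoned that C8 would therefore bond to C2 and N6 to C5. The forecaster expected that the barriers of paths 3 and 4 would lie below those of paths 1 and 2. The forecaster expected that path 3 would lie below path 4, and that path 2 would lie below path 1. The forecaster judged that the choice of carbon would count for more than the choice between stereoisomers.

Unless something else is named, an energy here is an electronic energy at ωB97M-V/def2-TZVP on geometries from B3LYP-D3(BJ)/def2-SVP in the gas phase, and a barrier is counted from the separated molecules. As for the ranking of the four barriers, the blind forecast that the barriers would rise in the order path 3, path 4, path 2 and path 1 does not hold: in rising order of the barrier in electronic energy above the separated molecules at ωB97M-V/def2-TZVP//B3LYP-D3(BJ)/def2-SVP in the gas phase: path 4, 6.4 kcal/mol, and path 3, 6.8 kcal/mol, and path 1, 7.2 kcal/mol, about the same; path 2, 8.5 kcal/mol.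

How do paths 3 and 4 stand to each other? The barrier in electronic energy above the separated molecules at ωB97M-V/def2-TZVP//B3LYP-D3(BJ)/def2-SVP in the gas phase of path 3 and that of path 4 lie 0.4 kcal/mol apart, which counts as about the same. Path 4 and path 3 lie too close to name a winner. And paths 4 and 1? The barrier in electronic energy above the separated molecules at ωB97M-V/def2-TZVP//B3LYP-D3(BJ)/def2-SVP in the gas phase of path 4 and that of path 1 lie 0.8 kcal/mol apart, which counts as about the same. What about path 2? The barrier in electronic energy above the separated molecules at ωB97M-V/def2-TZVP//B3LYP-D3(BJ)/def2-SVP in the gas phase of path 2 lies 2.1 kcal/mol above that of path 4.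

Now look inside the transition states. By bond order is meant the Wiberg bond order in the IAO basis, by charge the IAO charge, at B3LYP-D3(BJ)/def2-SVP. Where on the way do they stand? The transition state is early in all four paths. How far have the new bonds come? Start with path 3: on average the two forming bonds stand at 32% of their change in bond order at the transition state of path 3, with a synchronicity of 0.81 at the transition state of path 3. Path 2 comes next: on average the two forming bonds stand at 35% of their change in bond order at the transition state of path 2, with a synchronicity of 0.86 at the transition state of path 2. Then path 1: on average the two forming bonds stand at 35% of their change in bond order at the transition state of path 1, with a synchronicity of 0.84 at the transition state of path 1. And path 4: on average the two forming bonds stand at 33% of their change in bond order at the transition state of path 4, with a synchronicity of 0.84 at the transition state of path 4.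

What charges do the two alkene carbons carry at these points? Path 3 has a charge of -0.22 e on C2 at the transition state of path 3 and a charge of -0.07 e on C5. Path 2 has a charge of -0.25 e on C2 at the transition state of path 2 and a charge of -0.05 e on C5. Path 1 has a charge of -0.25 e on C2 at the transition state of path 1 and a charge of -0.05 e on C5. Path 4 has a charge of -0.22 e on C2 at the transition state of path 4 and a charge of -0.06 e on C5.

Where do the paths end up? In rising order of the reaction energy in electronic energy between the separate, relaxed molecules of the two sides at ωB97M-V/def2-TZVP//B3LYP-D3(BJ)/def2-SVP in the gas phase: path 3, -36.9 kcal/mol, and path 4, -36.3 kcal/mol, about the same; path 1, -34.1 kcal/mol, and path 2, -33.6 kcal/mol, about the same.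

How do the barriers look at the level of the geometries themselves? Path 3 has a 3.3 kcal/mol barrier in electronic energy above the separated molecules at B3LYP-D3(BJ)/def2-SVP in the gas phase on path 3. Path 2 comes to a 5.0 kcal/mol barrier in electronic energy above the separated molecules at B3LYP-D3(BJ)/def2-SVP in the gas phase on path 2. Path 1 shows a 3.4 kcal/mol barrier in electronic energy above the separated molecules at B3LYP-D3(BJ)/def2-SVP in the gas phase on path 1. Path 4 has a 2.4 kcal/mol barrier in electronic energy above the separated molecules at B3LYP-D3(BJ)/def2-SVP in the gas phase on path 4.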